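Which bonds have to be made and broken in `C[C:8]#[N+:6][N-:1]/[C:7](C)=[N:4]/C1CC1>>C[c:8]1[n:6][n:1][c:7](C)[n:4]1C1CC1`? As drawn, from left to right, this step is a ring closure of an N-imidoyl nitrile imine to a 4H-1,2,4-triazole. One bond is made, C8-N4, and none is broken. What is the reactant, then? You can read it as an open chain from one end to the other: a methyl group on C8, C8 triply bonded to N6, N6 bonded to N1, N1 bonded to C7, C7 carrying another methyl group and doubly bonded to N4, and N4 carrying a cyclopropyl group. Look at the formal charges: plus on N6, minus on N1. And the product? It is a neutral five-membered ring of C8, N6, N1, C7 and N4. What happens to the bonds of the chain? N1-C7 rises to a double bond. C7-N4 drops to a single bond. C8-N6 is triple in the reactant and double in the product. Where does that leave N4? In the product you find it bonded to three carbons: C8, C7 and the cyclopropyl carbon. Every structure stays as optimised in the gas phase; a solvent model changes the energy alone; every barrier is taken from the reactant at its lowest located minimum; every barrier here is an electronic energy at B3LYP-D3(BJ)/def2-SVP. This step's barrier stands at 5.3 kcal/mol in the gas phase and at 5.7 kcal/mol in a conductor-like polarizable continuum model of acetonitrile, and the shift is +0.4 kcal/mol. In the class as counted, 44 steps, the median shift of the barrier is +0.9 kcal/mol; eight of ten lie between +0.3 kcal/mol and +1.4 kcal/mol; this step, itself counted, lies within that span. If a further step of this class is in question, its barrier in the gas phase plus 0.9 kcal/mol stands for the one in the conductor-like model of acetonitrile; the margin that goes with the estimate is 0.6 kcal/mol, the span's greatest distance from the median; the margin speaks of the shift alone and leaves open whether the continuum model is right; with 0.6 kcal/mol of margin on 0.9 kcal/mol, eight cases of ten share the sign of the shift, while its size runs from +0.3 kcal/mol to +1.4 kcal/mol. Carried out on this step, the rule gives 5.3 kcal/mol plus 0.9 kcal/mol, that is 6.2 kcal/mol; the barrier computed in the conductor-like model of acetonitrile is 5.7 kcal/mol; the gap, 0.5 kcal/mol, lies inside the margin; with nothing added the gap would be 0.4 kcal/mol: on this step the rule does worse than leaving the barrier as it is.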